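Which bonds change in the step `C[CH2:1]CC(N)(O)[C:7](=O)[OH:4]>>C[CH:1]1CC(N)(O)[C:7]1=O.[OH2:4]`, and how is its barrier corrected? The bonds change in a ring of four atoms at the saddle point: C1, H1, O4 and C7. The steps of one class all share one pattern of changing bonds between the same elements; in this step a carbon-carbon bond forms, a hydrogen-oxygen bond forms, a carbon-hydrogen bond breaks and a carbon-oxygen bond breaks; the members are steps that start from one molecule, taken from two public data sets and computed anew. For the class it counts which bonds change and which of them share an atom, nothing else in the molecule; no member has more than 10 non-hydrogen atoms. The reactant `C[CH2:1]CC(N)(O)[C:7](=O)[OH:4]` is an open chain of five carbons that ends in a carboxylic acid group. C7 is the carbon of that group, and it bears a doubly bonded oxygen and the hydroxyl oxygen O4. The carbon next to C7 carries an amino group and a hydroxyl group. One methylene group separates that carbon from C1, which is a methylene carbon bearing H1 and the terminal methyl group. At one end of the reacting ring, C1-H1 breaks and O4-H1 forms, and O4 leaves as water, `[OH2:4]`. At the other end, C7-O4 breaks and C1-C7 forms. In the product `C[CH:1]1CC(N)(O)[C:7]1=O`, the new C1-C7 bond closes a ring of four carbons. C1 now bears C7 in place of H1, and C7, now a ketone carbon, bears C1 in place of O4. Both barriers count from the minimum at the reactant end of the path, at B3LYP-D3(BJ)/def2-SVP in the gas phase, with geometries and harmonic frequencies of that level; in this class one molecule passes through the saddle point. The zero-point energy is the vibrational energy left at absolute zero; the saddle point's share less the starting point's is added to the electronic barrier. This step's barrier goes from 89.1 kcal/mol in electronic energy to 84.1 kcal/mol with zero-point energy: by -5.0 kcal/mol. Among 34 steps of this class the correction runs from -6.7 kcal/mol to -3.9 kcal/mol in four cases of five, with -5.5 kcal/mol as its median; the step told here lies inside that range. An estimate for a further step of the class: its electronic barrier with 5.5 kcal/mol taken off, give or take 1.6 kcal/mol; at least four counted steps in five bear that out. On this step the rule predicts 83.6 kcal/mol, the calculation finds 84.1 kcal/mol, 0.5 kcal/mol away, inside the margin.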